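`[H]/N=[CH:6]/[N:4](N)N[C:5](O)=[O:8]`

Start with the bonds, class. Two bonds have to be made: N4-C5 forms and C6-O8 forms. One bond has to go: N4-C6 breaks. Here is the whole step with its labels: `[H]/N=[CH:6]/[N:4](N)N[C:5](O)=[O:8]>>[H]/N=[CH:6]/[O:8][C:5]1(O)N[N:4]1N`.

Read the reactant `[H]/N=[CH:6]/[N:4](N)N[C:5](O)=[O:8]` as drawn. N4 carries an amino group and the imine carbon C6, and through the neighbouring nitrogen it is linked to C5. C5 holds a hydroxyl group and the doubly bonded O8. What does the product `[H]/N=[CH:6]/[O:8][C:5]1(O)N[N:4]1N` look like? C6 has left N4 and now sits on O8. C5-O8 drops to a single bond. N4, its neighbouring nitrogen and C5 make up a three-membered ring in the drawn product.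

Which atoms take part at the saddle point? N4, C5, O8 and C6, and there the reacting atoms form a ring of four atoms. You can see the imine carbon handed across from nitrogen to oxygen while N4 turns to C5.

Now you need an energy, and an energy needs a convention. Take this down: what follows is electronic energy at B3LYP-D3(BJ)/def2-SVP in the gas phase wherever nothing else is named, with each barrier counted from the minimum at the reactant end of the path. The saddle point and the minima on both sides were optimised there, and the other levels are single points on those structures.

How high is the barrier, and how does the number differ from level to level? Written side by side, with the saddle point and the minima on both sides kept as optimised at B3LYP-D3(BJ)/def2-SVP, the barrier in electronic energy above the minimum at the reactant end of the path in the gas phase comes to 97.8 kcal/mol at B3LYP-D3(BJ)/def2-SVP, 97.9 kcal/mol at B3LYP/def2-SVP and 92.8 kcal/mol at M06-2X/def2-TZVP.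

What does the product end of the path cost? For the geometry's own level the calculation finds a reaction energy in electronic energy between the minima at the two ends of the path at B3LYP-D3(BJ)/def2-SVP in the gas phase that comes to 48.5 kcal/mol.

Take the other levels one at a time. What happens to the barrier at the first of them? Here, set against B3LYP-D3(BJ)/def2-SVP, B3LYP/def2-SVP//B3LYP-D3(BJ)/def2-SVP moves the barrier, counted from the minimum at the reactant end of the path, by 0.1 kcal/mol, which counts as about the same, both in electronic energy in the gas phase. Its companion number is a reaction energy in electronic energy between the minima at the two ends of the path at B3LYP/def2-SVP//B3LYP-D3(BJ)/def2-SVP in the gas phase that comes to 48.2 kcal/mol.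

And the remaining level? For the reaction you obtain a reaction energy in electronic energy between the minima at the two ends of the path at M06-2X/def2-TZVP//B3LYP-D3(BJ)/def2-SVP in the gas phase that comes to 43.3 kcal/mol. As for the barrier, set against B3LYP-D3(BJ)/def2-SVP, M06-2X/def2-TZVP//B3LYP-D3(BJ)/def2-SVP lowers the barrier, counted from the minimum at the reactant end of the path, by 5.0 kcal/mol, both in electronic energy in the gas phase.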